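Student: What changes at the atoms of this step, and how does the step stand among others of its class?

Tutor: Read the groups at the reacting atoms off the drawing: `CS[CH:3]=[C:2]=O.C[C:5]1=[CH:6]C1>>CS[C@@H:3]1[C:2](=O)[C@H:6]2C[C@@:5]12C`. As drawn, from left to right, this step is a [2+2] cycloaddition of a ketene with an alkene to a cyclobutanone. In the ketene `CS[CH:3]=[C:2]=O`, C3 carries a methylthio group and one hydrogen and is doubly bonded to C2, which is doubly bonded to oxygen. The alkene `C[C:5]1=[CH:6]C1` is a three-membered carbon ring. Its double bond is C6-C5: C5 carries a methyl group, C6 carries one hydrogen, and a methylene carbon bridges the two. The product `CS[C@@H:3]1[C:2](=O)[C@H:6]2C[C@:5]21C` is one molecule, a four-membered ketone ring fused to a three-membered ring. The new bonds are C3-C5 and C2-C6, and they close the ketone ring. C3-C2 drops to a single bond. C6-C5 drops to a single bond and is the edge shared by both rings. No bond is gone outright. One set of geometries, optimised at B3LYP-D3(BJ)/def2-SVP, serves both levels; all energies are electronic energies in the gas phase; a reaction energy is the difference between the separate, relaxed molecules of the two sides. This step's reaction energy is -44.3 kcal/mol at B3LYP/def2-SVP and -51.7 kcal/mol at B3LYP-D3(BJ)/def2-SVP; that is a shift of -7.4 kcal/mol. Among the 85 steps counted for this class, the shift has a median of -6.2 kcal/mol, eight of ten from -7.5 kcal/mol to -5.0 kcal/mol; among those counted, this step lies inside that span. As to a further step of the class, the estimate of the reaction energy at B3LYP-D3(BJ)/def2-SVP is the value at B3LYP/def2-SVP less 6.2 kcal/mol, with a margin of 1.3 kcal/mol (how far that span reaches from its median); what the margin covers is the shift's spread among the counted steps, not the error of either level. On this step: -44.3 kcal/mol less 6.2 kcal/mol gives -50.5 kcal/mol, against -51.7 kcal/mol at B3LYP-D3(BJ)/def2-SVP, 1.2 kcal/mol away, inside the margin.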